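Bonds to make and bonds to change, read from `FC(F)[C:8]#[N+:6][S-:1].CC(C)(C)[C:7]#[CH:3]>>CC(C)(C)[c:7]1[c:8](C(F)F)[n:6][s:1][cH:3]1`: C8-C7 and S1-C3 form, while C8-N6 and C7-C3 stop being triple bonds. As drawn, from left to right, this step is a 1,3-dipolar cycloaddition of a nitrile sulfide to an alkyne.

As a synthetic chemist, I start by sorting out what is in the flask. The first partner has a three-atom unit, C8, N6 and S1, in a row. C8 and N6 are joined by a triple bond as drawn, N6 carries a formal plus charge, and S1, at the end of the chain, carries a formal minus charge. C8 bears a difluoromethyl group, which is one carbon with two fluorines and one hydrogen on it. N6 and S1 bear no substituents.

The second partner is a terminal alkyne. C3 is the open end and carries one hydrogen. C7 is the other end and carries a tert-butyl group, a quaternary carbon with three methyl groups on it. C7-C3 is the triple bond as drawn.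

Now the connections. The two ends of the three-atom unit each pick up one alkyne carbon: C8 goes to C7, and S1 goes to C3. Nitrogen and sulfur stay joined to each other throughout, and N6 makes no new bond of its own. Going round the product, the atoms run C7, C8, N6, S1, C3 and back to C7, which makes a five-membered ring, an isothiazole.

Nothing leaves in this step, so the bookkeeping is simple. Every atom of both partners ends up in the one product. The hydrogen is still on C3, the tert-butyl group is still on C7, and the difluoromethyl group is still on C8. The formal charges on N6 and S1 are gone from the product as drawn.

The substitution pattern of the ring can be read straight off the labels. The two carbon groups stand on neighbouring ring carbons, C7 and C8. C8 is bonded to N6, and C3, the one ring carbon with a hydrogen, is bonded to S1.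

Counted from the complex of the two partners, the energies are electronic, at B3LYP-D3(BJ)/def2-SVP in the gas phase; how far a bond has come is measured by the share made of its change in Wiberg bond order from end to end of the path. This step's barrier is 13.2 kcal/mol and its reaction energy -80.4 kcal/mol. The saddle point has C8-C7 at 2.49 Å (bond order 0.22) and S1-C3 at 2.64 Å (bond order 0.24). 19%: so far, on the mean, the two forming bonds have come at the saddle point; over 205 steps of the class, computed alike, the median is 18%, and the middle eight tenths run from 16% to 20%: this step lies at the upper edge of that span, within a point of its end. Halved at the median of their reaction energies, -75.4 kcal/mol, these steps show a median of 17% at the saddle points of the more downhill half and of 19% in the other half: in this class the bonds have come less far at the saddle points of the more downhill steps; this step is of the more downhill half. Three classes, computed alike and ordered by their median reaction energies, each with that median and, behind it, the median of how far the bonds have come at its saddle points: this step's class, 205 steps: -75.4 kcal/mol, 18%; a [3,3]-sigmatropic rearrangement of an allylic imidate to an amide (the Overman type), 90 steps: -19.1 kcal/mol, 45%; an electrocyclic ring opening of a cyclobutenone to a vinylketene, 632 steps: -1.5 kcal/mol, 59%. On a next step of this step's class allow for 2 points to either side of the class's median: eight of ten or more of its steps lie within that; less far the more downhill that next step is. B3LYP-D3(BJ)/def2-SVP puts this step's reaction energy too high: on the same geometries ωB97M-V/def2-TZVP gives -88.4 kcal/mol. At ωB97M-V/def2-TZVP the median reaction energy for this step's class would be about -83 kcal/mol in place of -75.4 kcal/mol.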